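In `Cc1ccc(/[CH:4]=[CH:1]/[CH2:8][B:9]2OCCO2)cc1>>Cc1ccc([C@H:4]([CH:1]=[CH2:8])[B:9]2OCCO2)cc1`, B9-C4 forms and B9-C8 breaks. What happens to the carbon chain between those two ends? C8-C1 rises to a double bond and C1-C4 drops to a single bond. You can read all of that off the two drawings, so let us walk along the chain together.

Take the left side of the arrow. You have three carbons in a row: C4, C1 and C8. C4 carries the aryl ring and one hydrogen, C1 carries one hydrogen, and C8 is a methylene carbon bearing the boron atom B9. The double bond joins C4 and C1, drawn trans, and it is attached directly to the aryl ring.

Now the right side. Where is the boron? It stands on C4, which bears four different groups: the aryl ring, B9, C1 and a hydrogen. C4 is therefore a stereocentre, drawn with one definite configuration, and the reactant as drawn has no such centre. C8 is now a methylene end, joined to C1 by the double bond, and C4 separates that double bond from the aryl ring.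

What stays untouched? The methyl group, para to the chain on the aryl ring, takes no part in the bond changes. Neither does the ring at boron: B9 keeps both its oxygen atoms, and with two carbons these make up a five-membered ring in both structures.

So how do you sum up the event? No atom enters and none leaves, which makes reactant and product isomers. The boron passes from one end of the three-carbon unit to the other, and C1 bears it in neither structure.

What does that passage cost?

Each number in a solvent rests on single points at the gas-phase geometries, in electronic energy at B3LYP-D3(BJ)/def2-SVP, and is set against the gas phase; the barrier is counted from the minimum at the reactant end of the path; up to 0.5 kcal/mol counts as about the same. The calculation gives this step a barrier of 42.1 kcal/mol in the gas phase. In acetonitrile the conductor-like model raises the barrier by 0.2 kcal/mol and SMD raises it by 0.7 kcal/mol: the first counts as about the same as in the gas phase. In toluene the conductor-like model raises the barrier by 0.1 kcal/mol and SMD raises it by 0.6 kcal/mol: the first counts as about the same as in the gas phase. In the conductor-like model the barrier comes out about the same in acetonitrile and in toluene: 0.1 kcal/mol apart. By charge is meant the IAO charge. The labelled atoms are the boron B9 and the chain carbons C4, C1 and C8, where B9-C4 forms, B9-C8 breaks, C8-C1 rises to a double bond and C1-C4 drops to a single bond. The labelled atoms bear about as much charge, whatever its sign, at the transition state as at the reactant end of the path. In every 100 steps computed alike whose labelled atoms bear about as much charge, signs aside, at the transition state, acetonitrile in the conductor-like model lowers the barrier in 46, raises it in 18 and leaves it about the same in 36: this step belongs to the 36 with about the same barrier; in SMD acetonitrile raises this step's barrier.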